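The reaction as drawn is `C/[C:4]([CH3:6])=[CH:3]/[CH:8]=[N:9]/c1cccc(C#N)c1>>C[C:4](=[CH2:6])/[CH:3]=[CH:8]\[NH:9]c1cccc(C#N)c1`. Which groups sit on the reacting atoms? C6 is a methyl carbon on C4, and H6 is one of its hydrogens. C4 bears a second methyl group and is double-bonded to C3. C3 and C8 each carry one hydrogen, and C3 is singly bonded to C8. C8 is double-bonded to N9, and N9 bears a benzene ring with a cyano group.

Which bonds must change? H6-N9 forms and H6-C6 breaks. Along the chain, C6-C4 rises to a double bond, C4-C3 drops to a single bond, C3-C8 rises to a double bond and C8-N9 drops to a single bond.

As drawn, from left to right, this step is a [1,5] sigmatropic shift of hydrogen from a methyl group, cis to the imine carbon and facing the lone pair of nitrogen, to the nitrogen of a 1-azadiene, giving a dienamine.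

What might one expect from these structures alone? The forecaster pictured C6, C4, C3, C8, N9 and H6 as one cyclic array. It reasoned that no intermediate would form and that the path would run in a single stage. The forecaster mistook C6, which is allylic, for an unactivated methyl carbon, and thought that breaking a bond to it would be costly. It reasoned that the ring with its cyano group would pull electron density away from the nitrogen lone pair. That pull should raise the barrier somewhat. The forecaster judged that the conjugated imine would lie lower than the dienamine. It concluded that the step would be uphill and that the transition state would lie late. The forecaster reasoned that H6-C6 would have to lengthen before H6 could approach N9. It concluded that the breaking of H6-C6 would lead the forming of H6-N9.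

None of this can be taken on trust. Terms first: energies are given in electronic energy at B3LYP-D3(BJ)/def2-SVP in the gas phase, unless something else is named, and a barrier is counted from the minimum at the reactant end of the path, and by bond order is meant the Wiberg bond order in the IAO basis.

How close does H6 stand to N9 on the climb? At 4% of the stretch of the path in which the bonds change the electronic energy at B3LYP-D3(BJ)/def2-SVP in the gas phase is 9.6 kcal/mol above the minimum at the reactant end of the path, with H6-N9 at 1.93 Å (bond order 0.05), H6-C6 at 1.10 Å (0.88).

How high is the saddle between C6 and N9? In the calculation the climb comes out as a barrier of 29.2 kcal/mol in electronic energy above the minimum at the reactant end of the path at ωB97M-V/def2-TZVP//B3LYP-D3(BJ)/def2-SVP in the gas phase. Beside it stands a barrier of 25.3 kcal/mol in electronic energy above the minimum at the reactant end of the path at B3LYP-D3(BJ)/def2-SVP in the gas phase. The blind forecast of 36.0 kcal/mol for the barrier in electronic energy above the minimum at the reactant end of the path at B3LYP-D3(BJ)/def2-SVP in the gas phase came out 10.7 kcal/mol too high.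

Where does the transition state lie? The transition state comes at 44% of the stretch of the path in which the bonds change. The blind forecast that the transition state would be late does not hold: the two forming and breaking bonds have made 52% of their change in bond order at the transition state, on average: by that measure (under 40% early, over 60% late) it is central; where it lies on the way, in per cent of the stretch, is another measure.

Do H6-C6 and H6-N9 change together or in turn? At the transition state, H6-C6 and H6-N9 are about equally far along. H6-C6 reaches half of its change at 43% of the stretch of the path in which the bonds change, and H6-N9 reaches half of its change at 44% of that stretch. As to the sequence, the blind forecast that H6-C6 would change before H6-N9 along the path stays open: the calculation does not settle it.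

What holds H6 further along the stretch? At 53% of the stretch of the path in which the bonds change the electronic energy at B3LYP-D3(BJ)/def2-SVP in the gas phase is 22.5 kcal/mol above the minimum at the reactant end of the path, with H6-N9 at 1.18 Å (bond order 0.61), H6-C6 at 1.54 Å (0.27).

The point at 53% of that stretch is not the path's end: its energy stands 20.7 kcal/mol above the minimum at the product end of the path. The calculation gives a 1.8 kcal/mol reaction energy in electronic energy between the minima at the two ends of the path at B3LYP-D3(BJ)/def2-SVP in the gas phase.

How many stages does the path take? The blind forecast that the path would run in one stage holds: the path runs in one stage.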